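I look at the drawing first: `NC(=O)[c:5]1nc[cH:2][n:8][n:6]1.CC(C)(OC(F)(F)F)[C:3]#[CH:7]>>CC(C)(OC(F)(F)F)[c:3]1[c:5](C(N)=O)nc[cH:2][cH:7]1.[N:8]#[N:6]`. The left partner is a six-membered ring with three ring nitrogens. C5 carries the carboxamide group and stands next to N6. C2 carries a hydrogen and stands next to N8. N6 and N8 are bonded to each other. In the alkyne, C7 carries a hydrogen. C3 carries a quaternary carbon with two methyl groups and a trifluoromethoxy group. In the product ring, the carboxamide group on C5 and that quaternary carbon on C3 stand on neighbouring atoms. I commit to the bond count. Two bonds form, C5-C3 and C2-C7. Two bonds break, C5-N6 and N8-C2. Dinitrogen leaves with N6 and N8 in it.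

As drawn, from left to right, this step is a Diels-Alder reaction of a triazine or pyridazine with an alkyne in which dinitrogen leaves in the same kinetic step. From the saddle point the path followed at this level leads down to the aromatic ring and dinitrogen; at the bicyclic adduct's geometry, far below the saddle point, it crosses a nearly flat shelf, falling only a little, without stopping at a minimum: on this path cycloaddition and loss of dinitrogen are one step.

That settles the structures. Now the open questions. How high is the saddle point of this step? How far does its barrier differ from level to level on one set of structures? What reaction energy does each level give?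

I fix the geometry now. The saddle point and the minima on both sides were optimised at B3LYP-D3(BJ)/def2-SVP. Every other level is a single point on those structures. I need a convention before any energy: energies are given in electronic energy at B3LYP-D3(BJ)/def2-SVP in the gas phase and a barrier is counted from the separated molecules, unless something else is named.

I take the shifts before the barriers. I begin with the dispersion term: at B3LYP-D3(BJ)/def2-SVP, in electronic energy, the D3(BJ) dispersion term lowers the barrier, counted from the separated molecules, by 12.6 kcal/mol. Next comes a change of functional on the same basis set: from B3LYP-D3(BJ)/def2-SVP to PBE0-D3(BJ)/def2-SVP//B3LYP-D3(BJ)/def2-SVP the barrier, counted from the separated molecules, falls by 2.2 kcal/mol; both barriers are in electronic energy in the gas phase. The next level keeps that functional and takes the other basis set: from B3LYP-D3(BJ)/def2-SVP to PBE0-D3(BJ)/def2-TZVP//B3LYP-D3(BJ)/def2-SVP the barrier, counted from the separated molecules, rises by 2.9 kcal/mol; both barriers are in electronic energy in the gas phase. Then a third functional: from B3LYP-D3(BJ)/def2-SVP to ωB97X-D/def2-SVP//B3LYP-D3(BJ)/def2-SVP the barrier, counted from the separated molecules, rises by 3.8 kcal/mol; both barriers are in electronic energy in the gas phase.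

Now the barriers themselves, level by level. In the calculation, one set of structures, the saddle point and the minima on both sides as optimised at B3LYP-D3(BJ)/def2-SVP, gives a barrier in electronic energy above the separated molecules in the gas phase of 15.8 kcal/mol at B3LYP-D3(BJ)/def2-SVP, 28.4 kcal/mol at B3LYP/def2-SVP, 13.6 kcal/mol at PBE0-D3(BJ)/def2-SVP, 18.7 kcal/mol at PBE0-D3(BJ)/def2-TZVP and 19.6 kcal/mol at ωB97X-D/def2-SVP.

Now the other end of the step, the separated products against the separated reactants. I keep the same order of levels. The geometry's own level comes with a reaction energy of -102.8 kcal/mol in electronic energy between the separate, relaxed molecules of the two sides at B3LYP-D3(BJ)/def2-SVP in the gas phase. The level with the dispersion term removed gives a reaction energy of -96.3 kcal/mol in electronic energy between the separate, relaxed molecules of the two sides at B3LYP/def2-SVP//B3LYP-D3(BJ)/def2-SVP in the gas phase. The next pair of levels shares one functional, with a reaction energy of -104.3 kcal/mol in electronic energy between the separate, relaxed molecules of the two sides at PBE0-D3(BJ)/def2-SVP//B3LYP-D3(BJ)/def2-SVP in the gas phase and a reaction energy of -100.3 kcal/mol in electronic energy between the separate, relaxed molecules of the two sides at PBE0-D3(BJ)/def2-TZVP//B3LYP-D3(BJ)/def2-SVP in the gas phase. The remaining level gives a reaction energy of -104.6 kcal/mol in electronic energy between the separate, relaxed molecules of the two sides at ωB97X-D/def2-SVP//B3LYP-D3(BJ)/def2-SVP in the gas phase.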